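The cyclopentyl group on the tertiary amine nitrogen, the six-membered ketone ring fused to a benzene ring, and the stereocentre where that ring meets the nitrogen all look the same on both sides of this step. Nothing happens out there; the chemistry sits at the far end of the methylene that leaves the nitrogen. Here is the step: `[RhH:1]<-1(<-[CH2:3]=[CH:2]1CN(C1CCCC1)[C@H]1c2ccccc2C(=O)CC1)(<-[C-]#[O+])(<-[P](C)(C)C)<-[C-]#[O+]>>[Rh:1](<-[C-]#[O+])([C@H:2]([CH3:3])CN(C1CCCC1)[C@H]1c2c(C(CC1)=O)cccc2)(<-[P](C)(C)C)<-[C-]#[O+]`. Arrows in the drawing mark ligand atoms that lend electrons to the metal, and arrows from neighbouring carbons stand for one side-on hold. In kind, the step is an insertion of an alkene into a rhodium-hydrogen bond that gives the branched alkyl.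

Read the metal first. In the starting complex Rh1 carries trimethylphosphine and two carbon monoxide ligands. The same ligand set stands on rhodium in the end drawing, where one alkyl group takes the place of the hydrogen and the alkene. The neural network potential OrbMol v2 supplied coordinates and energies.

Now the atoms that move. C2 is the inner alkene carbon, the one carrying the methylene toward nitrogen, and C3 is the terminal one. In the drawing C3-H1 forms while Rh1-H1 and Rh1-C3 break. Rhodium keeps C2 throughout, and in the end drawing C3 has become a methyl group on the new stereocentre at C2.

The drawing leaves several things open. Does the alkene sit ready for the hydrogen, or must it move first? How far from C3 is H1 at the top of the path? Does rhodium still hold C3 there? And how much energy does the passage cost?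

Begin with the alkene. At the start the alkene lies across the line from Rh1 to H1, so its turn is part of the climb. Rh1-H1 passes from 1.57 Å at the start to 1.62 Å at the saddle. C2-C3 goes from 1.39 Å at the start to 1.42 Å in the transition state and to 1.53 Å at the end. In the end drawing C2-C3 is a single bond between the carbon on rhodium and its methyl group.

Now the top of the path, where rhodium, C2, C3 and H1 form the working ring of the insertion. C3-H1 is 1.61 Å in the transition structure and 1.09 Å at the end. Rh1-C3 is 2.25 Å in the transition state. Rh1-C2 is 2.17 Å at the transition state. At the saddle point the angle C2-Rh1-H1 comes to 79°. The angle Rh1-H1-C3 is 88° at the saddle point.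

Then the energies. OrbMol v2 aims to copy ωB97M-V/def2-TZVPD, and a small network taught at that level on similar steps corrected its electronic energies. Zero-point energy is left out of the electronic energies, while a hydrogen moves in this step. Numbers mean gas-phase electronic energy, counted from the starting form. The path carries a barrier that comes to 16.6 kcal/mol. The path was followed from a single initial conformer. Counted from the start, the final form is 6.1 kcal/mol lower. Two notes on coverage finish the walk. Forms with the ligands rearranged were not computed. Only this step of the cycle was calculated.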